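`F[C:7](/[CH:8]=[CH:4]\[CH:9]=[CH:3]/[CH:6]=[CH2:10])=[CH2:2]`

One new bond has to be made here, C10-C2, and the drawing has no bond that is cut outright: `F[C:7](/[CH:8]=[CH:4]\[CH:9]=[CH:3]/[CH:6]=[CH2:10])=[CH2:2]>>F/[C:7]1=[CH:8]/[CH:4]=[CH:9]\[CH:3]=[CH:6]/[CH2:10][CH2:2]1`. Walk along the chain as drawn. C2 is a methylene end, double-bonded to C7, and C7 carries the fluorine. Then come C8, C4, C9, C3, C6 and C10, with double bonds at C8-C4, C9-C3 and C6-C10, and C10 is the other methylene end. That makes four double bonds in a row on an open chain of eight carbons. The drawn product is an eight-membered carbon ring with one fluorine on it and three double bonds. The fluorine on C7 stays where it is in the drawing, and every hydrogen stays on its carbon. The other changes are a shuffle along the chain. C7-C2, C4-C8, C3-C9 and C10-C6 each drop to a single bond. C8-C7, C9-C4 and C6-C3 each rise to a double bond.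

The step drawn here, read from left to right, is an 8 pi electrocyclic ring closure of an octatetraene. The overall barrier would be counted from the lowest conformer of the tetraene; the reactant end of the computed path is a coiled form of the chain that lies above that conformer, so a height counted from that end, like each barrier given below, is smaller and is not the barrier of the reaction.

What I want from the calculation is the place of the transition state, its height, and how far C10-C2 has come there. A word on the numbers before they start: the setting, unless another is named: electronic energy, B3LYP-D3(BJ)/def2-SVP, the gas phase, with a barrier measured from the minimum at the reactant end of the path. For the bonds, the bond orders are of Wiberg's kind, in the IAO basis.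

Keep an eye on C10-C2, the bond that has to close: at 26% of the stretch of the path in which the bonds change, the electronic energy at B3LYP-D3(BJ)/def2-SVP in the gas phase is 1.8 kcal/mol above the minimum at the reactant end of the path, with C10-C2 at 2.43 Å (bond order 0.24). Where does the transition state lie? The transition state comes at 30% of the stretch of the path in which the bonds change. How high is it? The calculation gives a barrier that comes to 1.9 kcal/mol above the minimum at the reactant end of the path, in electronic energy at B3LYP-D3(BJ)/def2-SVP in the gas phase. Beside it stands a barrier that comes to 5.9 kcal/mol above the minimum at the reactant end of the path, in electronic energy at ωB97M-V/def2-TZVP//B3LYP-D3(BJ)/def2-SVP in the gas phase. How far has the forming bond C10-C2 come at that transition state? Early or late is judged here by the bond order: the forming bond has come 24% of its way at the transition state (early under 40%, late over 60%), which makes it early; the place on the way, in per cent of the stretch, is a second measure. The path has a single stage.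

Where on the stretch does C10-C2 stand at the midpoint of its change? C10-C2 reaches half of its change at 47% of the stretch of the path in which the bonds change. Turn again to C10-C2: at 74% of the stretch of the path in which the bonds change, the electronic energy at B3LYP-D3(BJ)/def2-SVP in the gas phase is 14.6 kcal/mol below the minimum at the reactant end of the path, with C10-C2 at 1.75 Å (bond order 0.86). At 74% of that stretch the path is not yet at its end: the energy there lies 9.1 kcal/mol above the minimum at the product end of the path. The step as a whole comes with a reaction energy that comes to -23.7 kcal/mol between the minima at the two ends of the path, in electronic energy at B3LYP-D3(BJ)/def2-SVP in the gas phase.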